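The bonds to make in `CC(C)/[CH:1]=[S+:6]/[O-:8].CC[C:3]#[CH:5]>>CC[C:3]1=[CH:5][O:8][S:6][C@H:1]1C(C)C` are C1-C3 and O8-C5, and those are the two new bonds the product needs. Start with the left-hand partner. C1 carries one hydrogen and the isopropyl group and is double-bonded to S6; S6 carries a formal plus charge and is tied to O8, which carries a formal minus charge. That gives a chain of three atoms, C1, S6 and O8, and its two ends, C1 and O8, are the atoms that take up new bonds. The right-hand partner is a terminal alkyne: C3 carries the ethyl group, C5 carries the hydrogen, and C3-C5 is the triple bond. The pairing I read off the labels is C1 to C3, the carbon with the ethyl group, and O8 to C5, the terminal carbon. The product is a five-membered ring of C1, C3, C5, O8 and S6, drawn with no formal charges. In that ring C1-S6 drops to a single bond and C3-C5 drops to a double bond, while S6-O8 is drawn as a single bond on both sides of the arrow. C1 is a stereocentre in the product, drawn as one hand. All of this is one step, and at its saddle point the reacting atoms form a ring of five atoms. How high is that pass?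

No structure was relaxed in a solvent: each number there rests on single points at the gas-phase geometries and is set against the gas phase; energies are electronic, at B3LYP-D3(BJ)/def2-SVP, the barrier counted from the complex of the two partners; 0.5 kcal/mol or less counts as about the same. The calculation gives this step a barrier of 19.2 kcal/mol in the gas phase. The ethyl group stays on C3 on both sides of the arrow. With the conductor-like model, acetonitrile raises the barrier by 1.0 kcal/mol; toluene raises it by 0.6 kcal/mol. C5 keeps its hydrogen in the product. With SMD, acetonitrile raises the barrier by 1.0 kcal/mol; toluene raises it by 0.7 kcal/mol. In the ring as drawn, O8 is bonded to both S6 and C5. For each solvent the two continuum models, the conductor-like one and SMD, give barriers within 0.5 kcal/mol of each other. The isopropyl group stays on C1 in the product. Charges are IAO charges. The labelled atoms are C1, S6 and O8 of the left-hand partner and C3 and C5 of the alkyne; at them C1-C3 and O8-C5 form, C1-S6 drops to a single bond and C3-C5 drops to a double bond. At the transition state the labelled atoms bear 0.45 e less charge, signs aside, than at the reactant end of the path. Of every 100 steps computed alike whose labelled atoms bear over 0.10 e less charge, signs aside, at the transition state, acetonitrile in the conductor-like model lowers the barrier in 31, leaves it about the same in 35 and raises it in 34: this step is one of the 34 with the higher barrier; in SMD acetonitrile raises this step's barrier. The def2-SVP basis is too small for the bonds of oxidised sulfur. With the geometries unchanged, a better level, ωB97M-V/def2-TZVP, gives this step a gas-phase barrier of 26.8 kcal/mol.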